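`C[C:6]1=[C:10](Cl)[O:1][C:8](=[O:5])[C:7]1=[O:2]`

Two bonds have to go, O1-C8 and C8-C7, in this step: `C[C:6]1=[C:10](Cl)[O:1][C:8](=[O:5])[C:7]1=[O:2]>>C[C:6]([C:10](Cl)=[O:1])=[C:7]=[O:2].[C-:8]#[O+:5]`. Both break, no bond forms, and C8 leaves carrying O5 as carbon monoxide. The ring as drawn has five atoms: C6, C10, O1, C8 and C7. O1 keeps C10 as its one partner, and O1-C10 rises to a double bond. C6-C10 drops to a single bond, while C7-C6 rises to a double bond and C8-O5 to a triple bond. The chlorine stays on C10 and the methyl group stays on C6, so the open product carries an acid chloride end and a ketene end. The step drawn here, read from left to right, is a loss of carbon monoxide from a furan-2,3-dione to an alpha-oxoketene.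

The saddle point and the minima on both sides were optimised at B3LYP-D3(BJ)/def2-SVP, and every other level here is a single point on those geometries. How high is the barrier to losing carbon monoxide? What does each of the other levels give for this saddle point? What lies between the two sides of the step? How far does each level shift the barrier?

For the energies, what follows is electronic energy at B3LYP-D3(BJ)/def2-SVP in the gas phase wherever nothing else is named, with each barrier counted from the reactant at its lowest located minimum. This step faces a barrier in electronic energy above the reactant at its lowest located minimum at B3LYP-D3(BJ)/def2-SVP in the gas phase that comes to 21.7 kcal/mol. Staying with that basis set, the next single point brings a barrier in electronic energy above the reactant at its lowest located minimum at B3LYP/def2-SVP//B3LYP-D3(BJ)/def2-SVP in the gas phase that comes to 22.0 kcal/mol. The remaining single point, with its own functional and basis set, yields a barrier in electronic energy above the reactant at its lowest located minimum at ωB97M-V/def2-TZVP//B3LYP-D3(BJ)/def2-SVP in the gas phase that comes to 22.3 kcal/mol.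

Now the two sides of the step. For the ring on the left and the ketene and carbon monoxide on the right, the geometry's own level shows a reaction energy in electronic energy between the separate, relaxed molecules of the two sides at B3LYP-D3(BJ)/def2-SVP in the gas phase that comes to 10.3 kcal/mol. The next single point shows a reaction energy in electronic energy between the separate, relaxed molecules of the two sides at B3LYP/def2-SVP//B3LYP-D3(BJ)/def2-SVP in the gas phase that comes to 7.4 kcal/mol. The remaining one has a reaction energy in electronic energy between the separate, relaxed molecules of the two sides at ωB97M-V/def2-TZVP//B3LYP-D3(BJ)/def2-SVP in the gas phase that comes to 4.7 kcal/mol.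

What remains is the size of each shift in the barrier, taken in the same order of levels. Set against B3LYP-D3(BJ)/def2-SVP, B3LYP/def2-SVP//B3LYP-D3(BJ)/def2-SVP moves the barrier, counted from the reactant at its lowest located minimum, by 0.3 kcal/mol, which counts as about the same, both in electronic energy in the gas phase. Set against B3LYP-D3(BJ)/def2-SVP, ωB97M-V/def2-TZVP//B3LYP-D3(BJ)/def2-SVP moves the barrier, counted from the reactant at its lowest located minimum, by 0.5 kcal/mol, which counts as about the same, both in electronic energy in the gas phase.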